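The question is which bonds change in `C[BH-:7](C)[O+:6]=[CH:4]C1CCC1>>C[B:7](C)[O:6][CH2:4]C1CCC1`, and what each reacting atom bears on either side of the arrow.

The step drawn here, read from left to right, is a hydride shift from boron to carbon in the Lewis adduct of a borane and a carbonyl compound.

The bond H7-C4 has to be made and the bond B7-H7 has to be broken. In the reactant, B7 bears four groups: two methyl groups, H7 and O6. It carries a formal negative charge. O6 carries a formal positive charge and has two neighbours, B7 and C4, with a double bond to C4. Besides that double bond, C4 bears one hydrogen and a cyclobutyl group. That group is a ring of four carbon atoms joined by single bonds. The two formal charges stand on neighbouring atoms and cancel, so the adduct as a whole is neutral. Its carbonyl part is cyclobutanecarbaldehyde, with O6 as the oxygen and C4 as the carbonyl carbon. Its borane part is dimethylborane, with B7 as the boron and H7 as the hydrogen on it. B7 and C4 are both bonded to O6, so H7 starts at one end of a chain of three heavy atoms and ends at the other. H7-C4 forms, B7-H7 breaks, and C4-O6 drops to a single bond. B7-O6 is drawn as a single bond on both sides of the arrow. The cyclobutyl group and the two methyl groups are drawn unchanged. New in the product is the bond H7-C4: C4 now bears two hydrogens, O6 and the cyclobutyl group, B7 bears three groups, the two methyl groups and O6, and no formal charge remains.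

Both barriers count from the reactant at its lowest located minimum, at B3LYP-D3(BJ)/def2-SVP in the gas phase, with geometries and harmonic frequencies of that level; in this class one molecule passes through the saddle point. The energy that vibrations keep at absolute zero, the zero-point energy, differs between starting point and saddle point: that difference is added. In electronic energy 12.6 kcal/mol, with zero-point energy 11.7 kcal/mol: this reaction's correction comes to -0.9 kcal/mol. Four in five of 177 counted reactions of the class show a correction from -1.2 kcal/mol to -0.7 kcal/mol, median -0.9 kcal/mol. For a further reaction of the class: its electronic barrier less 0.9 kcal/mol, margin 0.3 kcal/mol: enough in at least four of five counted reactions. Here: 12.6 kcal/mol less 0.9 kcal/mol leaves 11.7 kcal/mol, against 11.7 kcal/mol computed: 0.0 kcal/mol apart, inside the margin.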